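The azide `Fc1cccc([N:7]=[N+:2]=[N-:1])c1` carries a fluorinated aryl ring on N7, with the fluorine meta to the azide chain; N2 stands in the middle of that chain, and N1 at its other end bears no substituent. The alkene `C[C:9](C(=O)C(F)(F)F)=[CH2:5]` has two unlike ends: C5 is a methylene end with two hydrogens, whereas C9 bears a methyl group and a trifluoroacetyl group. Each end of the azide can meet either alkene carbon, and a ring of five atoms can close in two distinct ways. The path named substituted carbon at substituted nitrogen is drawn as `Fc1cccc([N:7]=[N+:2]=[N-:1])c1.C[C:9](C(=O)C(F)(F)F)=[CH2:5]>>C[C@:9]1(C(=O)C(F)(F)F)[N:7](c2cccc(F)c2)[N:2]=[N:1][CH2:5]1`: N7-C9 forms and N1-C5 forms, and C9 ends up bonded to the aryl-bearing nitrogen. The path named substituted carbon at terminal nitrogen is drawn as `Fc1cccc([N:7]=[N+:2]=[N-:1])c1.C[C:9](C(=O)C(F)(F)F)=[CH2:5]>>C[C@:9]1(C(=O)C(F)(F)F)[N:1]=[N:2][N:7](c2cccc(F)c2)[CH2:5]1`: N7-C5 forms and N1-C9 forms, and C9 ends up bonded to the nitrogen with no substituent. Both products are rings of N7, N2, N1, C5 and C9; in both, a double bond joins N1 and N2, N7-N2 drops to a single bond, and the carbon-carbon double bond drops to a single bond.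

Several questions stand open. How far have the new bonds come at each transition state? Which of a pair has come further? How high is each barrier, and do the two barriers stand apart?

Both transition states have the reacting atoms in a ring of five atoms and are s-trans, with the oxygen of the non-reacting carbonyl group on C9 on the side of its bond to C9 away from the double bond between C9 and C5. Of the two saddle points, one has 2.26 Å for N7-C9 and 1.93 Å for N1-C5 at the transition state of the substituted carbon at substituted nitrogen path. The bond orders are of Wiberg's kind, in the IAO basis, at B3LYP-D3(BJ)/def2-SVP. On that scale, the two forming bonds have made 37% of their change in bond order on average at the transition state of the substituted carbon at substituted nitrogen path, and at the transition state of the substituted carbon at substituted nitrogen path, N1-C5 is further along than N7-C9. The rival saddle point has 2.01 Å for N7-C5 and 2.25 Å for N1-C9 at the transition state of the substituted carbon at terminal nitrogen path. In the same terms, the two forming bonds have made 37% of their change in bond order on average.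

Now the energies. For all that comes next, unless something else is named, an energy here is an electronic energy at ωB97M-V/def2-TZVP on geometries from B3LYP-D3(BJ)/def2-SVP in the gas phase and a barrier is counted from the separated molecules. In the calculation, the barrier in electronic energy above the separated molecules at ωB97M-V/def2-TZVP//B3LYP-D3(BJ)/def2-SVP in the gas phase on the substituted carbon at substituted nitrogen path, 16.8 kcal/mol, and that on the substituted carbon at terminal nitrogen path, 16.0 kcal/mol, are about the same. Set side by side, the barrier in electronic energy above the separated molecules at ωB97M-V/def2-TZVP//B3LYP-D3(BJ)/def2-SVP in the gas phase of the substituted carbon at terminal nitrogen path and that of the substituted carbon at substituted nitrogen path lie 0.8 kcal/mol apart, which counts as about the same. The substituted carbon at terminal nitrogen path and the substituted carbon at substituted nitrogen path lie too close to name a winner.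

What sets the two transition states apart? The two drawn products are isomers, each made from the same pair of molecules, and the reaction energies are the place to start: the reaction energy in electronic energy between the separate, relaxed molecules of the two sides at ωB97M-V/def2-TZVP//B3LYP-D3(BJ)/def2-SVP in the gas phase on the substituted carbon at substituted nitrogen path, -26.1 kcal/mol, and that on the substituted carbon at terminal nitrogen path, -26.5 kcal/mol, are about the same. Where do the saddle points stand on their paths? The transition state is early in both paths. How evenly do the two forming bonds progress in each? The synchronicity at the transition state of the substituted carbon at terminal nitrogen path, 0.85, is larger than that at the transition state of the substituted carbon at substituted nitrogen path, 0.71. The method behind the geometries has barriers of its own: the barrier in electronic energy above the separated molecules at B3LYP-D3(BJ)/def2-SVP in the gas phase on the substituted carbon at substituted nitrogen path, 9.5 kcal/mol, and that on the substituted carbon at terminal nitrogen path, 9.9 kcal/mol, are about the same.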